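`C1C[C:7](=[CH2:5])[C:9]1=[CH2:1].CCOC(=O)C[CH:3]=[O:8]`

I start with the ring of reacting atoms at the saddle point: six atoms, C1, C9, C7, C5, O8 and C3. Now the step as drawn: `C1C[C:7](=[CH2:5])[C:9]1=[CH2:1].CCOC(=O)C[CH:3]=[O:8]>>CCOC(=O)C[C@@H:3]1[CH2:1][C:9]2=[C:7](CC2)[CH2:5][O:8]1`. As drawn, from left to right, this step is a hetero-Diels-Alder reaction of a diene with a heterodienophile.

I read the left side. One molecule is a four-membered carbon ring with two methylene ends. C1 sits on C9, C5 sits on C7, and C9 is bonded to C7. The other molecule has C3 doubly bonded to O8, and one methylene links C3 to the ester group.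

Now I commit to the bond changes. Two bonds form: C1-C3 and C5-O8. C3-O8 drops to a single bond. C1-C9 drops to a single bond. C7-C5 drops to a single bond. C9-C7 rises to a double bond. In the product, O8 links C3 and C5, while C1 links C3 and C9. That settles the structures.

The saddle point and the minima on both sides were optimised at B3LYP-D3(BJ)/def2-SVP. Every other level here is a single point on those geometries. Two questions are open. How far does the barrier differ from level to level? How high is it at each one? What follows is electronic energy at B3LYP-D3(BJ)/def2-SVP in the gas phase, with each barrier counted from the separated molecules, wherever nothing else is named. This step's numbers are for its exo transition state, which lies above the endo one.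

I take the shifts one level at a time, each counted from the geometry's own level. Going from B3LYP-D3(BJ)/def2-SVP to B3LYP-D3(BJ)/def2-TZVP//B3LYP-D3(BJ)/def2-SVP, in electronic energy in the gas phase, raises the barrier, counted from the separated molecules, by 3.2 kcal/mol. I write that down and turn to the next name on my list. Going from B3LYP-D3(BJ)/def2-SVP to M06-2X/6-311+G(d,p)//B3LYP-D3(BJ)/def2-SVP, in electronic energy in the gas phase, raises the barrier, counted from the separated molecules, by 4.0 kcal/mol. Another name comes up now. Going from B3LYP-D3(BJ)/def2-SVP to PBE0-D3(BJ)/def2-TZVP//B3LYP-D3(BJ)/def2-SVP, in electronic energy in the gas phase, moves the barrier, counted from the separated molecules, by 0.0 kcal/mol: the two values count as about the same. The last two levels share one functional and differ in basis set. I take them in turn. Going from B3LYP-D3(BJ)/def2-SVP to ωB97X-D/def2-SVP//B3LYP-D3(BJ)/def2-SVP, in electronic energy in the gas phase, raises the barrier, counted from the separated molecules, by 3.9 kcal/mol. One level remains. Going from B3LYP-D3(BJ)/def2-SVP to ωB97X-D/def2-TZVP//B3LYP-D3(BJ)/def2-SVP, in electronic energy in the gas phase, raises the barrier, counted from the separated molecules, by 6.4 kcal/mol.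

Now the second question, with the levels in the same order. With the saddle point and the minima on both sides kept as optimised at B3LYP-D3(BJ)/def2-SVP, the barrier in electronic energy above the separated molecules in the gas phase comes to 20.6 kcal/mol at B3LYP-D3(BJ)/def2-SVP, 23.8 kcal/mol at B3LYP-D3(BJ)/def2-TZVP, 24.6 kcal/mol at M06-2X/6-311+G(d,p), 20.6 kcal/mol at PBE0-D3(BJ)/def2-TZVP, 24.5 kcal/mol at ωB97X-D/def2-SVP and 27.0 kcal/mol at ωB97X-D/def2-TZVP.

One more question is open: what separates the two ends of the path at each level? I begin with a reaction energy of -24.6 kcal/mol between the separate, relaxed molecules of the two sides, in electronic energy at B3LYP-D3(BJ)/def2-SVP in the gas phase. Next I note a reaction energy of -17.7 kcal/mol between the separate, relaxed molecules of the two sides, in electronic energy at B3LYP-D3(BJ)/def2-TZVP//B3LYP-D3(BJ)/def2-SVP in the gas phase. Then comes a reaction energy of -27.1 kcal/mol between the separate, relaxed molecules of the two sides, in electronic energy at M06-2X/6-311+G(d,p)//B3LYP-D3(BJ)/def2-SVP in the gas phase. My list continues with a reaction energy of -28.6 kcal/mol between the separate, relaxed molecules of the two sides, in electronic energy at PBE0-D3(BJ)/def2-TZVP//B3LYP-D3(BJ)/def2-SVP in the gas phase. The pair with the shared functional remains, and I write down a reaction energy of -30.2 kcal/mol between the separate, relaxed molecules of the two sides, in electronic energy at ωB97X-D/def2-SVP//B3LYP-D3(BJ)/def2-SVP in the gas phase. The list closes with a reaction energy of -24.0 kcal/mol between the separate, relaxed molecules of the two sides, in electronic energy at ωB97X-D/def2-TZVP//B3LYP-D3(BJ)/def2-SVP in the gas phase.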